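Four paths start from the same two molecules, the diene `N#C/[CH:5]=[CH:8]\[CH:7]=[CH2:3]` and the aldehyde `O=C[CH:9]=[CH2:4]`. C5 of the diene carries the cyano group and C3 is its methylene end; C9 of the aldehyde carries the formyl group and C4 is the methylene end of its alkene. Whichever way the two molecules meet, the reacting atoms form a ring of six atoms at the transition state, C7-C8 rises to a double bond, and C3-C7, C8-C5 and C4-C9 each drop to a single bond.

The fork lies in the two bonds that form. The two meta paths join C3 to C9 and C5 to C4, and the six-membered ring then has C4 between the two substituted carbons. The two ortho paths join C3 to C4 and C5 to C9, and the carbons that bear the two groups end up bonded to each other. Within each pair the bonds are the same and the paths go by a different name, endo or exo: endo meta and exo meta lead to the stereoisomers `N#C[C@@H]1C=CC[C@@H](C=O)C1` and `N#C[C@@H]1C=CC[C@H](C=O)C1`, endo ortho and exo ortho to `N#C[C@H]1C=CCC[C@@H]1C=O` and `N#C[C@@H]1C=CCC[C@@H]1C=O`. Two questions stand open. How far has each new bond come at each transition state? And which barrier belongs to which path?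

Bond orders are Wiberg bond orders in the IAO basis, at B3LYP-D3(BJ)/def2-SVP. Take the endo meta path, where C3-C9 and C5-C4 are the new bonds: C3-C9 has made 29% of its change in bond order at the transition state of the endo meta path, and C5-C4 has made 41% of its change in bond order. The two forming bonds have made 35% of their change in bond order on average. On the endo ortho path the new bonds are C3-C4 and C5-C9: C3-C4 has made 50% of its change in bond order at the transition state of the endo ortho path, and C5-C9 has made 18% of its change in bond order. The two forming bonds have made 34% of their change in bond order on average. The exo meta path forms the same two bonds as its endo namesake: C3-C9 has made 31% of its change in bond order at the transition state of the exo meta path, and C5-C4 has made 39% of its change in bond order. The two forming bonds have made 35% of their change in bond order on average. The exo ortho path, in turn, forms C3-C4 and C5-C9: C3-C4 has made 48% of its change in bond order at the transition state of the exo ortho path, and C5-C9 has made 22% of its change in bond order. The two forming bonds have made 35% of their change in bond order on average. The transition state is early in all four paths.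

Now the barriers. What follows is electronic energy at ωB97M-V/def2-TZVP on geometries from B3LYP-D3(BJ)/def2-SVP in the gas phase wherever nothing else is named, with each barrier counted from the separated molecules. In rising order of the barrier in electronic energy above the separated molecules at ωB97M-V/def2-TZVP//B3LYP-D3(BJ)/def2-SVP in the gas phase: the endo ortho path, 18.6 kcal/mol; the endo meta path, 19.9 kcal/mol; the exo ortho path, 24.0 kcal/mol, and the exo meta path, 24.3 kcal/mol, about the same. The series covers a range of 5.7 kcal/mol between the lowest and the highest value of the barrier in electronic energy above the separated molecules at ωB97M-V/def2-TZVP//B3LYP-D3(BJ)/def2-SVP in the gas phase in the series. Between the two endo paths, the endo ortho path is favoured over the endo meta path, of the paths computed: the barrier in electronic energy above the separated molecules at ωB97M-V/def2-TZVP//B3LYP-D3(BJ)/def2-SVP in the gas phase of the endo ortho path lies 1.3 kcal/mol below that of the endo meta path. Set beside the two exo paths, the barrier in electronic energy above the separated molecules at ωB97M-V/def2-TZVP//B3LYP-D3(BJ)/def2-SVP in the gas phase of the endo ortho path lies 5.4 kcal/mol below that of the exo ortho path, and the barrier in electronic energy above the separated molecules at ωB97M-V/def2-TZVP//B3LYP-D3(BJ)/def2-SVP in the gas phase of the endo ortho path lies 5.7 kcal/mol below that of the exo meta path.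

How evenly do the two new bonds form on each path? In rising order of the synchronicity at the transition state: the endo ortho path, 0.53; the exo ortho path, 0.64; the endo meta path, 0.83; the exo meta path, 0.89. For the ortho connection, at the transition state of the endo ortho path, C5-C9 is less advanced than C3-C4, and at the transition state of the exo ortho path, C5-C9 is less advanced than C3-C4.

The products remain. The endo meta path comes to a reaction energy on the endo meta path of -42.7 kcal/mol in electronic energy between the separate, relaxed molecules of the two sides at ωB97M-V/def2-TZVP//B3LYP-D3(BJ)/def2-SVP in the gas phase. The endo ortho path shows a reaction energy on the endo ortho path of -42.3 kcal/mol in electronic energy between the separate, relaxed molecules of the two sides at ωB97M-V/def2-TZVP//B3LYP-D3(BJ)/def2-SVP in the gas phase. For the exo meta path the calculation has a reaction energy on the exo meta path of -41.3 kcal/mol in electronic energy between the separate, relaxed molecules of the two sides at ωB97M-V/def2-TZVP//B3LYP-D3(BJ)/def2-SVP in the gas phase. The exo ortho path has a reaction energy on the exo ortho path of -41.2 kcal/mol in electronic energy between the separate, relaxed molecules of the two sides at ωB97M-V/def2-TZVP//B3LYP-D3(BJ)/def2-SVP in the gas phase. Does the reaction energy go along with the barrier here? Among the four paths, in every pair that differs in both, the lower barrier in electronic energy above the separated molecules at ωB97M-V/def2-TZVP//B3LYP-D3(BJ)/def2-SVP in the gas phase goes with the lower reaction energy between the separate, relaxed molecules of the two sides; in two further pairs the barrier differs though the reaction energy does not.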